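The problem as set: `C[C:4](=[CH2:7])[C:2]1(N)C[CH2:6]1.[H][H]>>C[C:4]([CH3:7])=[C:2](N)C[CH3:6]`. The level is B3LYP-D3/TZVP in the gas phase and the energies are given in electronic energy, unless something else is named; a barrier is counted from the separate reactants, each as the data set optimised it on its own. The energies are the RGD1 data set's own, at B3LYP-D3/TZVP; the set assigned the saddle point to this reaction with a trained classifier and reports no path followed from it at a DFT level; bond orders and charges are ours, at B3LYP-D3(BJ)/def2-SVP on the data set's geometries. How high is the barrier, and how do Ha-Hb and C6-Hb stand against each other at the transition state?

I read the structures. The reactant `[CH2:7]=[C:4](C)[C:2]1(N)C[CH2:6]1` has a three-membered ring. C2 is a ring atom that carries the amino group and is bonded to C4. C4 carries a methyl group and a double bond to the methylene carbon C7. C6 is a ring methylene bonded to C2. The other reactant is `[H][H]`.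

Now the product, `[CH3:6]C[C:2](N)=[C:4](C)[CH3:7]`. The ring is gone. C6 has become the end of an ethyl group, and C7 has become a methyl group. I list the changes. C6-Hb forms. C7-Ha forms. Ha-Hb breaks. C6-C2 breaks. C7-C4 drops to a single bond. C2-C4 rises to a double bond. I count the reacting atoms: Hb, Ha, C7, C4, C2, C6. They form a ring of six at the saddle point. One molecule comes out.

What would one expect for the height? The forecaster reasoned that adding a hydrogen molecule in this cyclic manner should be costly, because the strong bond between the two hydrogens would have to be given up while the new bonds to carbon would be only partly made. It reasoned that opening the small ring should give some of that cost back. The forecaster thought that the amino group on C2 would help the ring bond to lengthen. It expected a barrier below that of a plain diene.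

I commit to the number. The calculation gives a barrier of 45.4 kcal/mol in electronic energy at B3LYP-D3/TZVP in the gas phase (above the separate reactants, each as the data set optimised it on its own). On the height: the blind forecast of 38.0 kcal/mol for the barrier in electronic energy at B3LYP-D3/TZVP in the gas phase (above the separate reactants, each as the data set optimised it on its own) came out 7.4 kcal/mol too low.

What does the other side look like? The calculation gives a reaction energy of -48.4 kcal/mol in electronic energy at B3LYP-D3/TZVP in the gas phase (between the molecules of the two sides, each as the data set optimised it on its own). For the way back it gives a reverse barrier of 93.7 kcal/mol in electronic energy at B3LYP-D3/TZVP in the gas phase (above the product as the data set optimised it on its own).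

Next, the geometry. The forecaster expected the bond between the hydrogens to be stretched but still present at the saddle point. It expected the ring bond to be nearer to cleavage, since the amino group and the opening of the ring should favour its breaking. The saddle point shows lengths of 1.59 Å for C6-Hb and 1.88 Å for C7-Ha and 0.92 Å for Ha-Hb and 2.18 Å for C6-C2 at the transition state. On the hydrogen molecule: the forecast of 1.05 Å for Ha-Hb came out 0.13 Å too long, which counts as a hit. On the ring bond: the forecast of 2.05 Å for C6-C2 came out 0.13 Å too short, which counts as a hit.

Lengths of different kinds of bond are awkward to set side by side. I turn to bond orders. A word on terms: by bond order is meant the Wiberg bond order in the IAO basis, by charge the IAO charge, at B3LYP-D3(BJ)/def2-SVP on the data set's geometries. On how far each breaking bond has come: Ha-Hb stands at 41% of its change in bond order at the transition state, and C6-C2 stands at 71% of its change in bond order. Between these two, C6-C2 is further along than Ha-Hb at the transition state. Now the forming bonds: C6-Hb stands at 39% of its change in bond order at the transition state, and C7-Ha stands at 26% of its change in bond order. Against the ring bond, C6-C2 is further along than C6-Hb at the transition state, and at the transition state, C7-Ha is less advanced than C6-C2.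

How even is the whole six-membered arrangement? The calculation gives a synchronicity of 0.80 at the transition state. On the average, the four forming and breaking bonds have made 44% of their change in bond order on average at the transition state. On its position, this is a central transition state.

The question asked for one pair, the bond Hb gives up and the bond Hb takes on.

The answer: a barrier of 45.4 kcal/mol in electronic energy at B3LYP-D3/TZVP in the gas phase (above the separate reactants, each as the data set optimised it on its own); Ha-Hb and C6-Hb equally far along at the transition state. A second calculation, at the more reliable ωB97M-V/def2-TZVP//B3LYP-D3(BJ)/def2-SVP and with each molecule at its lowest located minimum, gives this step a forward barrier of 56.2 kcal/mol.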